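The question is how high the barrier of the step `C[Si:5](C)(C)[O:4]/[CH:1]=[CH:7]\[CH:6]=[N:9]\c1ccco1>>C[Si:5](C)(C)[N:9](c1ccco1)/[CH:6]=[CH:7]\[CH:1]=[O:4]` lies and what its transition state looks like.

What the forecaster could see were the structures, the bonds that change, the level and the medium; what it could not see was any number of the calculation. In the reactant, Si5 carries three methyl groups and sits on O4, and O4 is joined to C1. The chain runs on through C7 and C6 to N9, which bears the furan ring. The double bonds of the reactant are C1-C7 and C6-N9. On going to the product, N9-Si5 forms and O4-Si5 breaks. C6-C7 and C1-O4 rise to double bonds, while N9-C6 and C7-C1 drop to single bonds. As drawn, from left to right, this step is a 1,5-shift of a silyl group from oxygen to nitrogen.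

The forecaster reasoned that the geometry of the two double bonds would bring O4 and N9 to the same side of the chain. It reasoned that silicon would stay bonded to both heteroatoms at once at the saddle point. The forecaster pictured silicon there as roughly trigonal-bipyramidal, with O4 and N9 apical. No bond should break completely before the new one forms, and that should limit the cost of giving up the strong silicon-oxygen bond. The forecaster argued that the furyl ring would draw density from the nitrogen lone pair and that this would make N9 a weaker nucleophile toward silicon. The barrier should be somewhat raised by that weakness. It expected the forming N9-Si5 bond to be a little longer than the breaking O4-Si5 bond at the transition state, given the intrinsically longer nitrogen-silicon distance. Both partial bonds should be well developed at a hypervalent silicon, and the forecaster concluded that the transition state would be central.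

The calculated saddle point has a single imaginary frequency of 108i cm-1. N9-Si5 makes up 65% of the stretching of the two forming and breaking bonds in the imaginary mode, and O4-Si5 makes up 35% of the stretching of the two forming and breaking bonds in the imaginary mode. On the oxygen side, the path starts from O4-Si5 at 1.72 Å at the reactant end of the path. The optimised structure of the saddle point then has O4-Si5 at 1.92 Å at the transition state. The forecast of 1.95 Å for O4-Si5 came out 0.03 Å too long, which counts as a hit. Silicon's contact with nitrogen in that same structure is N9-Si5 at 2.09 Å. The forecast of 2.15 Å for N9-Si5 came out 0.06 Å too long, which counts as a hit. The path closes with N9-Si5 at 1.85 Å at the product end of the path.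

Bonding comes next, and bond orders are Wiberg bond orders in the IAO basis and charges are IAO charges, at B3LYP-D3(BJ)/def2-SVP. The two silicon contacts show N9-Si5 with a bond order of 0.45 at the transition state and O4-Si5 with a bond order of 0.45. Along the carbon chain stand C6-C7 with a bond order of 1.34 and C7-C1 with a bond order of 1.42. The bonds from the chain to the heteroatoms show C1-O4 with a bond order of 1.39 and N9-C6 with a bond order of 1.46. Atom by atom, silicon carries a charge of 1.29 e on Si5 at the reactant end of the path and a charge of 1.20 e on Si5 at the transition state. Its old partner has a charge of -0.53 e on O4 at the reactant end of the path and a charge of -0.47 e on O4 at the transition state, and its new partner has a charge of -0.30 e on N9 at the reactant end of the path and a charge of -0.29 e on N9 at the transition state.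

How far have the two silicon bonds come? N9-Si5 stands at 62% of its change in bond order, and O4-Si5 stands at 39% of its change in bond order. The two forming and breaking bonds have made 50% of their change in bond order on average, and the calculation adds a synchronicity of 0.77 at the transition state. The blind forecast that the transition state would be central holds: the saddle point is central.

Energies remain. Energies are given in electronic energy at B3LYP-D3(BJ)/def2-TZVP//B3LYP-D3(BJ)/def2-SVP in the gas phase, unless something else is named, and a barrier is counted from the minimum at the reactant end of the path. The step as a whole comes out with a 7.6 kcal/mol reaction energy in electronic energy between the minima at the two ends of the path at B3LYP-D3(BJ)/def2-TZVP//B3LYP-D3(BJ)/def2-SVP in the gas phase. The height asked about is a 16.7 kcal/mol barrier in electronic energy above the minimum at the reactant end of the path at B3LYP-D3(BJ)/def2-TZVP//B3LYP-D3(BJ)/def2-SVP in the gas phase. The blind forecast of 25.0 kcal/mol for the barrier in electronic energy above the minimum at the reactant end of the path at B3LYP-D3(BJ)/def2-TZVP//B3LYP-D3(BJ)/def2-SVP in the gas phase came out 8.3 kcal/mol too high.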